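In `[H]/N=[C:4]([O:5]C)/[C:9](N)=[CH:8]\C` a methoxy group, bound through O5, and an imine nitrogen bearing hydrogen sit on C4; an amino group sits on the neighbouring C9; a methyl group and a hydrogen sit on C8, the other end of the double bond from C9. The product `C[O:5][CH:8](C)[C:9](N)=[C:4]=N` is a neutral isomer of this neutral molecule. A carbon-oxygen bond forms, a carbon-oxygen bond breaks, a carbon-carbon single bond becomes a double bond and a carbon-carbon double bond becomes a single bond: this step and the other members of its class, steps that start from one molecule, taken from two public data sets and computed anew, share this pattern of bonds. For the class it counts which bonds change and which of them share an atom, nothing else in the molecule; no member has more than 10 non-hydrogen atoms. The reactant is a methyl imidate, with C4 as its imine carbon, and C4 is joined to the alkene carbon C9. C4 and C8 are both bonded to C9, so the methoxy group passes between the two ends of a chain of three carbons. The C4-O5 bond breaks and the new C8-O5 bond forms; C9-C8 drops to a single bond, and C4-C9 rises to a double bond. C4, C9, C8 and O5 are the reacting atoms, and at the saddle point they form a ring of four atoms. New in the product is the cumulated pair of double bonds from C9 through C4 to the nitrogen, the mark of a ketenimine: C4 now bears no oxygen, and C8, now a saturated carbon, bears O5, its methyl group and its hydrogen.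

Counted from the minimum at the reactant end of the path: electronic energies, gas phase, geometries from B3LYP-D3(BJ)/def2-SVP throughout. +0.4 kcal/mol: by so much this step's barrier moves from B3LYP/def2-SVP, 74.0 kcal/mol, to B3LYP-D3(BJ)/def2-SVP, 74.4 kcal/mol. Its class, 302 steps computed alike, has a median of -0.4 kcal/mol for that change, with eight of ten from -1.1 kcal/mol to +0.2 kcal/mol: this step lies over the upper end of that span. The class's median move is small, -0.4 kcal/mol, so it is the allowance that counts; take the barrier at B3LYP/def2-SVP of a next step computed alike and add the median of its class; the barrier at B3LYP-D3(BJ)/def2-SVP should lie within 0.7 kcal/mol of that: of the steps counted, eight of ten or more bear that out. With nothing added this step's barriers at B3LYP/def2-SVP and at B3LYP-D3(BJ)/def2-SVP lie 0.4 kcal/mol apart; adding the median gives 73.6 kcal/mol and leaves 0.8 kcal/mol: outside the allowance; here the barrier at B3LYP/def2-SVP taken as it is lies nearer than the sum. This step belongs to the 302 steps counted.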